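How far has the moving hydrogen got between its old carbon and its new one when this step reaches its transition state?

The step as drawn is `CCO[C:6]([CH-:8][N+:2](C)=[CH2:9])=[C:5](C)[CH3:7]>>CCO/[C:6](=[CH:8]/[N:2](C)[CH3:9])[C:5](C)=[CH2:7]`. The step drawn here, read from left to right, is a [1,6] shift of hydrogen from a methyl group, cis to the dipole on the far carbon of the vinyl group, to the methylene end of a vinyl azomethine ylide, giving an N-methyl-1-aminodiene.

Start with the left side. N2 carries the formal positive charge and is double-bonded to C9, the methylene end. N2 also holds a methyl group and C8, which carries the formal negative charge. C8 is joined to C6, which bears the ethoxy group and is double-bonded to C5. C5 bears two methyl groups, and one of them is C7, the carbon that holds H7.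

One bond forms and one breaks: H7-C9 forms and H7-C7 breaks. The skeleton between them has to change as well. C7-C5 and C6-C8 each rise to a double bond, while C5-C6 and N2-C9 each drop to a single bond. That leaves several open questions. Does one end of the hydrogen's move run ahead of the other? Does the saddle point lie closer to the ylide or to the aminodiene? Does the hydrogen carry charge with it?

Take the geometry next. H7 begins with H7-C7 measuring 1.12 Å at the reactant end of the path and finishes with H7-C9 measuring 1.11 Å at the product end of the path. The optimised saddle point, which has a single imaginary frequency of 924i cm-1, shows lengths of 1.51 Å for H7-C9 and 1.29 Å for H7-C7 at the transition state.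

Lengths alone leave the progress of each bond open, and bond orders are the way to compare them. Here, the bond orders are of Wiberg's kind, in the IAO basis and the charges are IAO charges, at B3LYP-D3(BJ)/def2-SVP. The hydrogen's two bonds stand at an H7-C9 bond order of 0.36 at the transition state and an H7-C7 bond order of 0.57. H7-C9 has made 35% of its change in bond order, and H7-C7 has made 36% of its change in bond order. Which of the two has come further? H7-C7 and H7-C9 are about equally far along at the transition state.

The skeleton comes next. The two new double bonds appear as a C7-C5 bond order of 1.27 at the transition state and a C6-C8 bond order of 1.37. The two new single bonds appear as a C5-C6 bond order of 1.40 and an N2-C9 bond order of 1.23. Along the path the bonds change in one stage.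

As for the place on the path, the saddle point is early, and on average the two forming and breaking bonds stand at 36% of their change in bond order at the transition state.

And the hydrogen's charge? H7 has a charge of 0.12 e on H7 at the reactant end of the path and a charge of 0.13 e on H7 at the transition state.

That leaves the energy, so how high is the climb? Unless the sentence names something else, read every energy as free energy (low modes after Grimme, 1 atm) at PBE0-D3(BJ)/def2-SVP on geometries from B3LYP-D3(BJ)/def2-SVP in the gas phase and every barrier as measured from the minimum at the reactant end of the path. In the calculation, with the saddle point and the minima on both sides kept as optimised at B3LYP-D3(BJ)/def2-SVP, the barrier in free energy (low modes after Grimme, 1 atm) above the minimum at the reactant end of the path in the gas phase comes to 2.8 kcal/mol at B3LYP-D3(BJ)/def2-SVP, 3.1 kcal/mol at B3LYP/6-31G(d), 6.1 kcal/mol at ωB97M-V/def2-TZVP, 3.0 kcal/mol at ωB97X-D/def2-SVP and 1.2 kcal/mol at PBE0-D3(BJ)/def2-SVP.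

Where does the step end? The path closes on the aminodiene with a reaction energy of -20.6 kcal/mol in free energy (low modes after Grimme, 1 atm) between the minima at the two ends of the path at PBE0-D3(BJ)/def2-SVP//B3LYP-D3(BJ)/def2-SVP in the gas phase.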